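The bonds to make can be read from `COC(=O)[C:9]#[N+:5][N-:3]C.C=[C:8]=[CH2:1]>>C=[C:8]1[C:9](C(=O)OC)=[N:5][N:3](C)[CH2:1]1`: C9-C8 and N3-C1 are the two new ones, and neither is present on the left. The step drawn here, read from left to right, is a 1,3-dipolar cycloaddition of a nitrile imine to an alkene. Nothing has to come apart completely to get there. C9-N5 drops from a triple bond to a double bond, and C8-C1 drops to a single bond. N3-N5 is drawn as a single bond on both sides of the arrow.

One partner, `C[N-:3][N+:5]#[C:9]C(=O)OC`, carries three of the reacting atoms in a row: C9, N5 and N3. N5 has the formal plus charge and N3 the formal minus charge. C9 is joined to N5 by the triple bond and bears a methyl ester group, attached through its carbonyl carbon. N3 bears a methyl group. N5 carries no group of its own: its only neighbours are C9 and N3.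

The other partner, `C=[C:8]=[CH2:1]`, is plain allene: three carbons in a row, joined by two double bonds, with no substituent. C8 is the central carbon and has no hydrogen. C1 is one of the two methylene ends and has two hydrogens. The other methylene end carries no label, and its double bond to C8 stands on both sides of the arrow. Of the two double bonds of allene, this step uses C8-C1. The two atoms of that bond meet the two ends of the other partner: the central carbon C8 ends up bonded to C9, the carbon with the ester, and the methylene carbon C1 ends up bonded to N3, the nitrogen with the methyl.

In the product `C=[C:8]1[CH2:1][N:3](C)[N:5]=[C:9]1C(=O)OC`, a five-membered ring runs C1, C8, C9, N5, N3 and back to C1. C9 keeps the methyl ester and is doubly bonded to N5. N3 keeps its methyl and is singly bonded to N5 and to C1. C8 is bonded to C9 and C1 in the ring and carries the unlabelled methylene outside the ring through a double bond. C1 is a ring methylene between C8 and N3. The drawing of the product shows no formal charges. At the saddle point the reacting atoms C9, N5, N3, C1 and C8 form a ring of five atoms.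

A bond's progress is the share made of its change in Wiberg bond order from end to end of the path; the energies, electronic, in the gas phase, at B3LYP-D3(BJ)/def2-SVP, count from the complex of the two partners. The barrier comes to 11.6 kcal/mol, the reaction energy to -76.9 kcal/mol. The saddle point has C9-C8 at 2.33 Å (bond order 0.23) and N3-C1 at 2.46 Å (bond order 0.20). On the mean the two forming bonds have come 21% of their way at the saddle point; the 273 steps of its class computed alike show a median of 23%, eight of ten between 19% and 26%: this step lies inside that span. Halved at the median of their reaction energies, -56.0 kcal/mol, these steps show a median of 22% at the saddle points of the more downhill half and of 25% in the other half: in this class the bonds have come less far at the saddle points of the more downhill steps; this step is of the more downhill half. Beside two other classes computed alike, from the most downhill on, each with its median reaction energy and the median of how far the bonds have come at its saddle points: this step's own class, 273 steps: -56.0 kcal/mol, 23%; 54 steps of the kind a ring closure of an alpha-diazoimine to a 1,2,3-triazole: -22.4 kcal/mol, 20%; 143 steps of the kind a [2+2] cycloreversion of a beta-lactone to a ketene and a carbonyl compound: +25.4 kcal/mol, 62%. A next step of this step's class has 4 points to allow for around the class's median: eight of ten or more of its steps keep within that; less far the more downhill that next step is.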